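`Br[c:3]1[cH:2][cH:6]o[cH:8]1.O=C(C(F)(F)F)[CH:9]=[CH2:5]`

What does the barrier of this cycloaddition do when the bromine on C3 of the furan ring is replaced by a methoxy group?

Good question, and we begin with the drawings. The bromo member joins `Br[c:3]1[cH:2][cH:6]o[cH:8]1` to `[CH2:5]=[CH:9]C(=O)C(F)(F)F`, and the methoxy member joins `CO[c:3]1[cH:2][cH:6]o[cH:8]1` to the same partner. On the ring, the varied group sits on C3. That atom gains no new bond, but it stands next to C8, and C8 does gain one. The other partner carries its trifluoroacetyl group on C9. Two bonds form in both members, C6-C5 and C8-C9, and the reacting atoms make a ring of six atoms in an exo transition state, with the trifluoroacetyl carbonyl group s-cis to the C5-C9 double bond. C2-C3 rises to a double bond, and C6-C2, C3-C8 and C5-C9 each drop to a single bond. The varied group ends up on that new double bond.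

The forecaster reasoned that the furan would be a reluctant diene facing a strongly electron-poor partner, so that the barrier should fall as the ring became richer in electrons. The forecaster expected the methoxy group to push electron density into the ring and expected the bromine to pull it away slightly. The forecaster judged that the orientation of the two partners would blunt the gain from methoxy. The forecaster concluded that the methoxy member should have the lower barrier, and it expected the gap to stay moderate.

What follows is electronic energy at ωB97M-V/def2-TZVP on geometries from B3LYP-D3(BJ)/def2-SVP in the gas phase wherever nothing else is named, with each barrier counted from the separated molecules. On the direction of the effect, the blind forecast that the methoxy member would have the lower barrier holds: the barrier in electronic energy above the separated molecules at ωB97M-V/def2-TZVP//B3LYP-D3(BJ)/def2-SVP in the gas phase for the methoxy member, 12.7 kcal/mol, is lower than that for the bromo member, 14.7 kcal/mol. The blind forecast of 2.5 kcal/mol for the gap by which the methoxy member would lie below the other, both barriers taken in electronic energy above the separated molecules at ωB97M-V/def2-TZVP//B3LYP-D3(BJ)/def2-SVP in the gas phase, came out 0.5 kcal/mol too large, which counts as a hit. In the calculation, the barrier in electronic energy above the separated molecules at ωB97M-V/def2-TZVP//B3LYP-D3(BJ)/def2-SVP in the gas phase of the bromo member lies 2.0 kcal/mol above that of the methoxy member. For comparison, the barrier in electronic energy above the separated molecules at B3LYP-D3(BJ)/def2-SVP in the gas phase for the methoxy member, 6.7 kcal/mol, is lower than that for the bromo member, 9.6 kcal/mol.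

Let us look at each transition state. The bond orders are of Wiberg's kind, in the IAO basis and the charges are IAO charges, at B3LYP-D3(BJ)/def2-SVP. The transition state is central in both members. The varied group stands beside C8. Let us ask about C8-C9, then about C6-C5. C6-C5 is further along than C8-C9 at the transition state of the bromo member, and at the transition state of the methoxy member, C8-C9 is less advanced than C6-C5. Set side by side, the two members are about the same in the share of its change in bond order that C6-C5 has made, the share of its change in bond order that C8-C9 has made, the charge on C6, the charge on C5 and the charge on C9, all at the transition state. Turning to the two products, the reaction energy in electronic energy between the separate, relaxed molecules of the two sides at ωB97M-V/def2-TZVP//B3LYP-D3(BJ)/def2-SVP in the gas phase for the methoxy member, -19.5 kcal/mol, is lower than that for the bromo member, -16.3 kcal/mol.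

One charge stays outside that list, on C8, the atom beside the varied group. The charge on C8 at the transition state of the bromo member, 0.07 e, is more positive than that at the transition state of the methoxy member, 0.02 e. Does the barrier go along with the charge on C8 at the transition state?

In this pair the lower barrier in electronic energy above the separated molecules at ωB97M-V/def2-TZVP//B3LYP-D3(BJ)/def2-SVP in the gas phase goes with the less positive charge on C8 at the transition state.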